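Student: When formate displaces bromide from a benzylic carbon, what does the route from reactants to products look like, and how high is the climb?

Start with what the drawings show. The nucleophile is `O=[CH:5][O-:6]`: a single carbon, C5, carrying one hydrogen and two oxygens, one drawn with a double bond and the other, O6, drawn with the negative charge. The other reactant is `Fc1ccc([CH2:9][Br:3])cc1`. Its reacting carbon C9 is a methylene group, so it holds two hydrogens, the bromine Br3 and a benzene ring. That ring has a fluorine on the position opposite the methylene group, four bonds away from the reacting centre. The products are the formate ester `O=[CH:5][O:6][CH2:9]c1ccc(F)cc1` and free bromide, `[Br-:3]`. Comparing the two sides tells us what has to happen at C9. O6-C9 forms, and C9-Br3 breaks. The negative charge that is drawn on O6 at the start is drawn on Br3 at the end.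

That leaves several things the drawings cannot tell us. Does the route pass through an intermediate? Where along it does the transition state lie? How far has each of the two bonds come at that point? And how high is the barrier?

Two conventions, so that the numbers can be read properly. For the bonds, by bond order is meant the Wiberg bond order in the IAO basis. For the energies, what follows is electronic energy at B3LYP-D3(BJ)/ma-def2-SVP (with p functions on hydrogen) in a conductor-like polarizable continuum model of acetonitrile wherever nothing else is named, with each barrier counted from the complex of the two partners; the geometries were optimised in that medium too.

Now walk the route from the reactant end, and keep your eye on C9 with its two neighbours on the reacting axis, the oxygen on one side and the bromine on the other. In the calculation, at 1% of the stretch of the path in which the bonds change the electronic energy at B3LYP-D3(BJ)/ma-def2-SVP (with p functions on hydrogen) in a conductor-like polarizable continuum model of acetonitrile is 3.8 kcal/mol above the complex of the two partners, with O6-C9 at 2.75 Å (bond order 0.03), C9-Br3 at 2.12 Å (0.84).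

As to an intermediate, the path runs in one stage. The next thing to look for is the top of the climb, and the transition state comes at 43% of the stretch of the path in which the bonds change. There the optimised path places the same three atoms as follows: at 43% of the stretch of the path in which the bonds change the electronic energy at B3LYP-D3(BJ)/ma-def2-SVP (with p functions on hydrogen) in a conductor-like polarizable continuum model of acetonitrile is 9.4 kcal/mol above the complex of the two partners, with O6-C9 at 2.28 Å (bond order 0.20), C9-Br3 at 2.54 Å (0.44). Which of the two bonds has changed further there? The computed bond orders say that at the transition state, C9-Br3 is further along than O6-C9. Each bond also has its own midpoint on the route: C9-Br3 is half changed at 42% of the stretch of the path in which the bonds change, and O6-C9 is half changed at 65% of that stretch. For the character of the saddle point as a whole, judged by how far the bond changes have come, the transition state is early.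

Beyond the top, look at the product end, where the oxygen is the close neighbour of C9 and the bromine the distant one: at 97% of the stretch of the path in which the bonds change the electronic energy at B3LYP-D3(BJ)/ma-def2-SVP (with p functions on hydrogen) in a conductor-like polarizable continuum model of acetonitrile is 9.7 kcal/mol below the complex of the two partners, with O6-C9 at 1.57 Å (bond order 0.79), C9-Br3 at 3.04 Å (0.04).

Finally your question about the height. The geometry's own method yields a barrier of 9.4 kcal/mol in electronic energy above the complex of the two partners at B3LYP-D3(BJ)/ma-def2-SVP (with p functions on hydrogen) in a conductor-like polarizable continuum model of acetonitrile. A second functional with a bigger basis, applied to the same structures, returns a barrier of 13.6 kcal/mol in electronic energy above the complex of the two partners at ωB97M-V/def2-TZVP//B3LYP-D3(BJ)/ma-def2-SVP (with p functions on hydrogen) in a conductor-like polarizable continuum model of acetonitrile.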